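The forecaster could see the two drawn structures, the list of bonds that change, and the method and medium to be used. No energy, no distance and no bond order of the path was available to it. The reactant `N[c:1]1[cH:7][nH:2][n:8][c:3]1O` is a five-membered ring in which C7 and N8 are both joined to N2 and have no bond to each other. In the product `N[C:1]1=[C:3](O)[N:8]2[NH:2][CH:7]12` the new bond C7-N8 forms, so a three-membered ring of C7, N8 and N2 is closed, and it shares that bond with a four-membered ring of C1, C3, N8 and C7. As drawn, nothing breaks. The amino group stays on C1 and the hydroxy group stays on C3.

The forecaster reasoned that the delocalised ring would have to be given up while two small rings are built in one motion. It thought that the two substituents could do little to offset this cost. The step should therefore be strongly uphill, and the forecaster inferred that the transition state would be late. On the same reasoning, C7 and N8 were expected to stand close together at the saddle point, not far from their final separation. For the barrier the forecaster judged that a high value would be appropriate for this kind of reorganisation.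

Turning to the calculation, the path runs in one stage, and the saddle point has a single imaginary frequency of 980i cm-1. The reacting atoms C7 and N8 there form a ring of three atoms with the bridging nitrogen. The geometry shows C7-N8 measuring 1.90 Å at the transition state, to be set beside C7-N8 measuring 1.46 Å at the product end of the path. For the electronic description, the bond orders are of Wiberg's kind, in the IAO basis and the charges are IAO charges, at B3LYP-D3(BJ)/def2-SVP. The calculation gives a C7-N8 bond order of 0.48 at the transition state, and C7-N8 has covered 41% of the way to its product bond order. Around the ring it gives a C3-C1 bond order of 1.44 and a C3-N8 bond order of 1.15. The two remaining ring bonds at C7 show a C1-C7 bond order of 1.02 and an N2-C7 bond order of 1.24. The charges at the two ends of the new bond are also given: the calculation assigns a charge of -0.12 e on C7 at the reactant end of the path and a charge of -0.29 e on N8. At the saddle point it finds a charge of 0.16 e on C7 at the transition state and a charge of -0.38 e on N8.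

The question of height comes next, and a convention is needed: barriers are counted from the minimum at the reactant end of the path; unless something else is named they are given in electronic energy, in the gas phase, at ωB97M-V/def2-TZVP//B3LYP-D3(BJ)/def2-SVP. The calculation gives a barrier of 102.4 kcal/mol in electronic energy above the minimum at the reactant end of the path at ωB97M-V/def2-TZVP//B3LYP-D3(BJ)/def2-SVP in the gas phase. The dependence on the functional can be read from three values, as on this one geometry the barrier in electronic energy above the minimum at the reactant end of the path in the gas phase comes to 106.4 kcal/mol at B3LYP-D3(BJ)/def2-SVP, 104.6 kcal/mol at M06-2X/def2-TZVP and 102.4 kcal/mol at ωB97M-V/def2-TZVP. For the bicyclic product the calculation gives a reaction energy of 75.2 kcal/mol in electronic energy between the minima at the two ends of the path at ωB97M-V/def2-TZVP//B3LYP-D3(BJ)/def2-SVP in the gas phase.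

The verdicts can now be taken item by item. On the geometry of the closing bond, the blind forecast of 1.80 Å for C7-N8 at the transition state came out 0.10 Å too short, which counts as a hit. On the place of the saddle point along the path, the blind forecast that the transition state would be late does not hold: the transition state is central. On the energy, the blind forecast of 72.0 kcal/mol for the barrier in electronic energy above the minimum at the reactant end of the path at ωB97M-V/def2-TZVP//B3LYP-D3(BJ)/def2-SVP in the gas phase came out 30.4 kcal/mol too low.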